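The ring of atoms in which the bonds change has six members at the saddle point, and it belongs to this reaction: `c1ccc(O[C@@H:4]([CH:6]=[CH2:1])[O:2][C:7]#[N:9])cc1>>c1ccc(O/[CH:4]=[CH:6]\[CH2:1][N:9]=[C:7]=[O:2])cc1`. As drawn, from left to right, this step is a [3,3]-sigmatropic rearrangement of an allylic cyanate or thiocyanate to an isocyanate or isothiocyanate.

What is the reactant? `[CH2:1]=[CH:6][C@@H:4]([O:2][C:7]#[N:9])Oc1ccccc1` is one molecule with a single stereocentre, C4. That carbon bears a hydrogen, a phenoxy group, a vinyl group and O2, the oxygen of the cyanate group. The vinyl group consists of C6, which bears one hydrogen, and C1, its methylene end. O2 is bonded to C7, and C7 is triply bonded to N9. The phenoxy group stands outside the reacting atoms, attached to C4 through its own oxygen.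

Which atoms make up the ring? Taken in order around the saddle point, they are C1, C6, C4, O2, C7 and N9. In the reactant these same atoms form an open chain with five links: C6-C1, C4-C6, O2-C4, C7-O2 and N9-C7. The link between N9 and C1 is absent there.

Which bonds change? N9-C1 forms and O2-C4 breaks, and these are the only bonds that appear or vanish. The other four links change order. C6-C1 drops to a single bond, C4-C6 rises to a double bond, C7-O2 rises to a double bond, and N9-C7 goes from a triple to a double bond.

What is new in the product? In `[O:2]=[C:7]=[N:9][CH2:1]/[CH:6]=[CH:4]\Oc1ccccc1`, C1 keeps its two hydrogens and now bears the nitrogen of an isocyanate group, with C7 doubly bonded to both N9 and O2. C4 is no longer a stereocentre: it keeps its hydrogen and phenoxy group and is doubly bonded to C6. As drawn, the phenoxy group and C1 stand on the same side of that double bond.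

Counted from the reactant at its lowest located minimum; in this class one molecule passes through the saddle point; all at B3LYP-D3(BJ)/def2-SVP in the gas phase, the geometries and harmonic frequencies too. Added here is the change in zero-point energy, the energy that a molecule's vibrations keep even at absolute zero. In electronic energy 9.9 kcal/mol, with zero-point energy 9.0 kcal/mol: this reaction's correction comes to -0.9 kcal/mol. Over 168 counted reactions of the class: a median of -0.9 kcal/mol, -1.4 kcal/mol to -0.6 kcal/mol for four in five. For a further reaction of the class: its electronic barrier less 0.9 kcal/mol, margin 0.5 kcal/mol: enough in at least four of five counted reactions. Here: 9.0 kcal/mol with the median correction, 9.0 kcal/mol by the calculation: 0.0 kcal/mol apart, inside the margin.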